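`O=C1CC[N+:8](=[CH2:4])[N-:7]1.COC(=O)[CH:5]=[CH2:3]>>COC(=O)[C@@H:5]1[N:7]2C(=O)CC[N:8]2[CH2:4][CH2:3]1` and `O=C1CC[N+:8](=[CH2:4])[N-:7]1.C[CH:5]=[CH2:3]>>C[C@@H:5]1[N:7]2C(=O)CC[N:8]2[CH2:4][CH2:3]1`.

Taken from left to right as drawn, each of the two reactions is a 1,3-dipolar cycloaddition of an azomethine imine to an alkene.

Both reactions have the same azomethine imine on the left-hand side: a five-membered ring of N7, N8, two methylene carbons and a carbonyl carbon. N7 is bonded to that carbonyl carbon and carries the negative charge, N8 carries the positive charge, and C4 is a methylene group outside the ring, double-bonded to N8. Its partner on the left is an alkene with C3 as the methylene end and C5 as the carbon bearing the group. The right-hand side of each reaction is one neutral bicyclic molecule. It has two bonds that the left-hand side does not have: C4-C3 and N7-C5 form. A new five-membered ring closes, made of N7, N8, C4, C3 and C5, and it shares N7 and N8 with the original ring. No drawn bond is gone outright: C4-N8 drops to a single bond, C3-C5 drops to a single bond, and the formal charges on N7 and N8 are gone. The one changed group stands on C5: a methoxycarbonyl group in the methoxycarbonyl member, a methyl group in the methyl member. C5 is an alkene carbon on the left-hand side and a ring carbon on the right-hand side, so on each side the group sits directly on an atom whose bonds change.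

The four numbers rest on the structures optimised at B3LYP-D3(BJ)/def2-SVP; a reaction energy is, for both members, the difference between the separate, relaxed molecules of the two sides, left-hand side subtracted from right-hand side; reaction energies are ranked with their signs, the more negative being the lower, and not ranked at 1.0 kcal/mol or less apart; what is compared throughout is the electronic reaction energy in the gas phase.

For the reaction energy at B3LYP/def2-SVP the calculation returns -33.3 kcal/mol for the methoxycarbonyl member and -37.9 kcal/mol for the methyl member; the difference comes to 4.6 kcal/mol, and the lower value belongs to the methyl member.

At B3LYP-D3(BJ)/def2-SVP the methoxycarbonyl member shows a reaction energy of -41.8 kcal/mol, the methyl member one of -44.6 kcal/mol: the methyl member is lower in reaction energy by 2.8 kcal/mol.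

The difference, the methyl member's reaction energy less the methoxycarbonyl member's, is what a formal exchange would cost or give: the methyl member's reaction forwards together with the methoxycarbonyl member's backwards.

The methoxycarbonyl member's reaction energy shifts by -8.5 kcal/mol between B3LYP/def2-SVP and B3LYP-D3(BJ)/def2-SVP; the methyl member's shifts by -6.7 kcal/mol: the difference goes from -4.6 kcal/mol to -2.8 kcal/mol, a change of 1.8 kcal/mol.

The count for this class covers 288 pairs built from 303 reactions: the median sizes are 8.4 kcal/mol for the shift of a reaction energy and 0.7 kcal/mol for the change of a difference; in eight pairs out of ten the change stays at 1.4 kcal/mol or less; a lower member is named at B3LYP/def2-SVP in 199 pairs; at B3LYP-D3(BJ)/def2-SVP that member stays lower in 174, gives way in 2, and the call is too close in 23; this pair is one of the pairs counted for the class.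

For a pair of the class that was not counted, the difference at B3LYP/def2-SVP is kept as the estimate at B3LYP-D3(BJ)/def2-SVP, with 1.4 kcal/mol either way covering eight cases out of ten; of the 199 ranked pairs the ranking survives in 174; one reaction energy alone shifts by 8.4 kcal/mol in the median, at least double the 0.7 kcal/mol of a difference; the accuracy of either level is not what these counts test.

Held against that rule, this pair's difference changes by 1.8 kcal/mol, outside the rule's 1.4 kcal/mol; and the methyl member keeps the lower reaction energy from B3LYP/def2-SVP to B3LYP-D3(BJ)/def2-SVP.

How often such an estimate holds was counted on some computed cases of the class; for further cases it may hold less often.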